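I have a barrier for this nitrone rearrangement from one kind of calculation: how far does it shift in the other kind, and what may I allow for on a next step of its sort?

Start with the groups on the reacting atoms as drawn in `C#[C:5][N+:9]([O-:8])=[C:2](C)C>>C#[C:5][O:8][N:9]=[C:2](C)C`: C5 is the inner carbon of an ethynyl group, C2 next to N9 bears two methyl groups, and O8 is bonded to N9 alone. Sorted by what happens to the bonds, this step stands with steps that start from one molecule, from a public data set, recomputed alike, in which likewise a carbon-oxygen bond forms and a carbon-nitrogen bond breaks. The class takes in which changing bonds share an atom and leaves out all else in a structure; in size the members go up to 10 non-hydrogen atoms.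

The reactant `C#[C:5][N+:9]([O-:8])=[C:2](C)C` is a nitrone with N9 at its centre. N9 has three neighbours: C5 and O8 by single bonds, and C2 by a double bond. N9 carries a formal positive charge and O8 a formal negative charge. C5 and O8 are both neighbours of N9 and stand one atom apart, with no bond between them as drawn. In this step O8-C5 forms and N9-C5 breaks. The product `C#[C:5][O:8][N:9]=[C:2](C)C` is an oxime ether whose new bond is O8-C5: O8 now bears the ethynyl group, N9 now bears O8 and C2, and both atoms are neutral as drawn.

Geometries from B3LYP-D3(BJ)/def2-SVP; on them electronic energies in the gas phase, barriers from the minimum at the reactant end of the path. This step's barrier is 48.4 kcal/mol at B3LYP/def2-SVP and 49.4 kcal/mol at B3LYP-D3(BJ)/def2-SVP: it moves by +1.0 kcal/mol. The class's own record, 145 steps computed alike: a median move of +0.8 kcal/mol, eight of ten from +0.2 kcal/mol to +1.2 kcal/mol: this step lies inside that span. In eight of ten or more of these steps the class's median, added to the barrier at B3LYP/def2-SVP, gave the barrier at B3LYP-D3(BJ)/def2-SVP to within 0.6 kcal/mol: on a next step of the class computed alike allow for that much. Taken as it is, this step's barrier at B3LYP/def2-SVP misses the one at B3LYP-D3(BJ)/def2-SVP by 1.0 kcal/mol; the class's median added gives a sum of 49.2 kcal/mol, 0.2 kcal/mol away: within the allowance. This step is one of the 145 steps counted.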